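Let us look at what sits around silicon in this reaction: `FC(F)(F)c1cccc([SiH2:2][CH2:6][C:9]#[N:3])c1>>FC(F)(F)c1cccc([SiH2:2][N:3]=[C:9]=[CH2:6])c1`. On the left, Si2 carries two hydrogens, an aryl ring and the methylene carbon C6. The aryl ring has a trifluoromethyl group meta to silicon, and C6 carries the cyano group, C9 and N3. On the right, the same aryl ring and the same two hydrogens stay on Si2, and the chain now runs from silicon through N3 and C9 to a methylene end. Si2-N3 forms and Si2-C6 breaks. C6-C9 rises to a double bond, and C9-N3 drops to a double bond.

The step drawn here, read from left to right, is a 1,3 shift of silicon from carbon to nitrogen in alpha-silyl nitriles.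

What would we expect from the drawing alone? The forecaster pictured silicon bridging C6 and N3 at the saddle point. The forecaster reasoned that the linear cyano group must bend. The carbon-silicon sigma bond should also cost energy to break. The forecaster argued that the aryl ring should make silicon more electrophilic, and that this should ease the barrier somewhat.

For the product, silicon should gain by bonding to nitrogen rather than carbon. The forecaster reasoned that the aryl group should strengthen that preference. Trading the carbon-nitrogen triple bond for cumulated double bonds should count against it. The forecaster concluded that the product should lie above the reactant, so the step would be uphill.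

Now we need numbers. The setting, unless another is named: electronic energy, ωB97M-V/def2-TZVP//B3LYP-D3(BJ)/def2-SVP, the gas phase, with a barrier measured from the reactant at its lowest located minimum.

The calculation gives a 51.2 kcal/mol barrier at ωB97M-V/def2-TZVP//B3LYP-D3(BJ)/def2-SVP in the gas phase, in electronic energy, above the reactant at its lowest located minimum. For that climb, the blind forecast of 38.0 kcal/mol for the barrier in electronic energy above the reactant at its lowest located minimum at ωB97M-V/def2-TZVP//B3LYP-D3(BJ)/def2-SVP in the gas phase came out 13.2 kcal/mol too low.

Let us walk through the kinds of energy, starting from this bare electronic figure. Zero-point energy is the vibrational energy that a molecule keeps even at absolute zero. That term brings us to a 49.9 kcal/mol barrier at ωB97M-V/def2-TZVP//B3LYP-D3(BJ)/def2-SVP in the gas phase, in electronic energy with zero-point energy, above the reactant at its lowest located minimum. Enthalpy is the next entry on the board, with a 49.6 kcal/mol barrier at ωB97M-V/def2-TZVP//B3LYP-D3(BJ)/def2-SVP in the gas phase, in enthalpy, above the reactant at its lowest located minimum. Free energy comes next, and here we write a 49.8 kcal/mol barrier at ωB97M-V/def2-TZVP//B3LYP-D3(BJ)/def2-SVP in the gas phase, in free energy (harmonic, 1 atm), above the reactant at its lowest located minimum. The treatment of the low modes gives us a 50.1 kcal/mol barrier at ωB97M-V/def2-TZVP//B3LYP-D3(BJ)/def2-SVP in the gas phase, in free energy (low modes after Grimme, 1 atm), above the reactant at its lowest located minimum. The standard state is our last column, and it holds a 49.8 kcal/mol barrier at ωB97M-V/def2-TZVP//B3LYP-D3(BJ)/def2-SVP in the gas phase, in free energy (harmonic, 1 M), above the reactant at its lowest located minimum. Beside that entry we place a 50.1 kcal/mol barrier at ωB97M-V/def2-TZVP//B3LYP-D3(BJ)/def2-SVP in the gas phase, in free energy (low modes after Grimme, 1 M), above the reactant at its lowest located minimum.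

Where else can the count begin? The minimum at the reactant end of the path is a starting point of its own, and from it we read a 50.1 kcal/mol barrier at ωB97M-V/def2-TZVP//B3LYP-D3(BJ)/def2-SVP in the gas phase, in electronic energy, above the minimum at the reactant end of the path.

Now to where the step leads. The board first holds a 7.6 kcal/mol reaction energy at B3LYP-D3(BJ)/def2-SVP in the gas phase, in electronic energy, between the minima at the two ends of the path. We then write a 9.0 kcal/mol reaction energy at ωB97M-V/def2-TZVP//B3LYP-D3(BJ)/def2-SVP in the gas phase, in electronic energy, between the minima at the two ends of the path. Our last line carries a 10.4 kcal/mol reaction energy at ωB97M-V/def2-TZVP//B3LYP-D3(BJ)/def2-SVP in the gas phase, in electronic energy, between the reactant and the product, each at its lowest located minimum. The blind forecast of 4.0 kcal/mol for the reaction energy in electronic energy between the reactant and the product, each at its lowest located minimum at ωB97M-V/def2-TZVP//B3LYP-D3(BJ)/def2-SVP in the gas phase came out 6.4 kcal/mol too low.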